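`CC[S@H+:7][Si-:1](C1CC1)C1CC1`

In this step, how far has H7 travelled from S7 towards Si1 at the saddle point, and how high does that point lie?

The step as drawn is `CC[S@H+:7][Si-:1](C1CC1)C1CC1>>CC[S:7][SiH:1](C1CC1)C1CC1`. As drawn, from left to right, this step is a shift of a hydrogen from sulfur to silicon in the Lewis adduct of a silylene with a single thiol molecule, the second half of the insertion into the S-H bond, computed in the gas phase.

On the left, S7 carries an ethyl group, H7 and the bond to Si1, and it bears the formal positive charge. Si1 carries two cyclopropyl groups and the bond to S7, and it bears the formal negative charge. On the right both formal charges are gone, and the former H7 sits on Si1. Reading the two drawings, Si1-H7 forms and S7-H7 breaks. Si1 and S7 stay joined in both drawings, by a bond drawn single on each side.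

The open matters can be put plainly. How long are the two bonds to H7 at the saddle point? How far has each changed there? What happens to Si1-S7? Which atoms take up or give away charge?

The two ends of the path frame the geometry: the reactant minimum has S7-H7 measuring 1.35 Å at the reactant end of the path, and the other end has Si1-H7 measuring 1.50 Å at the product end of the path. Between them, the optimised saddle point has lengths of 1.68 Å for Si1-H7 and 1.61 Å for S7-H7 at the transition state.

For the progress of each bond, a definition is needed. Bond orders are Wiberg bond orders in the IAO basis and charges are IAO charges, at B3LYP-D3(BJ)/def2-SVP. The saddle point carries Si1-H7 with a bond order of 0.50 at the transition state and S7-H7 with a bond order of 0.45. Si1-H7 stands at 57% of its change in bond order, and S7-H7 stands at 56% of its change in bond order. At the transition state, Si1-H7 and S7-H7 are about equally far along. On average the two forming and breaking bonds stand at 56% of their change in bond order at the transition state, and the saddle point is central. Along the path the bonds change in one stage.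

Turning to the bond between the two heavy atoms, the same structure has Si1-S7 with a bond order of 0.70 at the transition state.

The charges answer the next matter when each atom is read at both points. For Si1 the calculation has a charge of 0.28 e on Si1 at the reactant end of the path beside a charge of 0.49 e on Si1 at the transition state. For S7 the pair is a charge of 0.16 e on S7 at the reactant end of the path and a charge of -0.08 e on S7 at the transition state. The moving atom H7 has a charge of 0.09 e on H7 at the reactant end of the path and a charge of 0.06 e on H7 at the transition state.

How high is the saddle point, and where does the step end? Here the level is ωB97M-V/def2-TZVP//B3LYP-D3(BJ)/def2-SVP in the gas phase, energies are told in electronic energy and a barrier is measured from the minimum at the reactant end of the path, save where something else is named. The calculation gives a 15.1 kcal/mol barrier above the minimum at the reactant end of the path, in electronic energy at ωB97M-V/def2-TZVP//B3LYP-D3(BJ)/def2-SVP in the gas phase. The step closes with a reaction energy of -50.6 kcal/mol between the minima at the two ends of the path, in electronic energy at ωB97M-V/def2-TZVP//B3LYP-D3(BJ)/def2-SVP in the gas phase.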